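In `CO[C@@H:5]1[C:4](=O)[CH:2]=[C:3]1c1ccco1>>CO/[CH:5]=[C:3](/c1ccco1)[CH:2]=[C:4]=O` the bond to break is C4-C5, the bonds to make are the second bonds of C4-C2 and C3-C5, each of which rises to a double bond, and C2-C3 drops to a single bond. As drawn, from left to right, this step is an electrocyclic ring opening of a cyclobutenone to a vinylketene. The reactant is built on a ring of four carbon atoms, running C5, C4, C2, C3 and back to C5. C4 is the ring's carbonyl carbon: it carries its oxygen by a double bond and is bonded to C2 on one side and to C5 on the other. C5 is the saturated ring atom and the one stereocentre of the molecule, and it bears a hydrogen and a methoxy group. C2 and C3 are the two alkene carbons of the ring. C2 bears a hydrogen, and C3 bears a furan ring, attached through the furan carbon next to the furan oxygen. The furan ring and the methoxy group keep all their own bonds on both sides of the arrow. The four-membered ring is absent from the product, an open chain of the same four carbons with C5 and C4 at its ends. C4 is now a ketene carbon, doubly bonded to both C2 and its oxygen. C5 is now an alkene carbon that has lost its stereocentre and still holds the hydrogen and the methoxy group. As drawn, the new double bond at C3 and C5 places the methoxy group cis to C2 and trans to the furan ring. The geometries come from B3LYP-D3(BJ)/def2-SVP; the barriers, electronic energies in the gas phase, count from the reactant at its lowest located minimum. Between B3LYP/def2-SVP and B3LYP-D3(BJ)/def2-SVP this step's barrier moves by -1.3 kcal/mol: from 34.7 kcal/mol to 33.4 kcal/mol. For that change the class's median is -0.5 kcal/mol over 578 steps computed alike; eight of ten lie between -1.3 kcal/mol and +0.1 kcal/mol; this step lies at the lower edge of that span. Between B3LYP/def2-SVP and B3LYP-D3(BJ)/def2-SVP the class's median move is small, -0.5 kcal/mol: on a next step of this class computed alike it is the allowance that counts: 0.8 kcal/mol around the barrier at B3LYP/def2-SVP with the median added, as in eight of ten or more of these steps. Tried on this step: 34.2 kcal/mol expected, 33.4 kcal/mol found at B3LYP-D3(BJ)/def2-SVP: off by 0.8 kcal/mol, inside the allowance.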